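In `C[N+:8]([B-:1](F)(F)[CH2:4][C:7](C1CC1)=[CH2:2])=[CH2:3]>>C[N:8]([B:1](F)F)[CH2:3][CH2:2][C:7](C1CC1)=[CH2:4]`, the bonds to be made and broken are C2-C3, which forms, and C4-B1, which breaks. The step drawn here, read from left to right, is a transfer of the allyl group from boron to the imine carbon within the adduct of an allylborane with an imine, over a ring of six, giving an aminoborane. The reactant is one molecule with two formal charges, positive on N8 and negative on B1, and these two atoms are bonded to each other. N8 also bears a methyl group and is double-bonded to C3, a methylene end, and this carbon is the imine carbon of the adduct. B1 also bears two fluorine atoms and C4, a methylene carbon attached to C7. C7 bears a cyclopropyl group and is double-bonded to C2, the second methylene end. The allyl group is therefore the three-carbon unit C4, C7 and C2, held on boron through C4. In the same step, C2-C7 drops to a single bond, C7-C4 rises to a double bond, and N8-C3 drops to a single bond. At the saddle point, the reacting atoms form a chair. The product `[CH2:4]=[C:7]([CH2:2][CH2:3][N:8](C)[B:1](F)F)C1CC1` carries no formal charges: C3 and C2 are now linked methylene carbons, C4 is a methylene end, and B1 bears two fluorine atoms and N8, with no carbon attached. The class here is one where one molecule passes through the saddle point; the barriers stand above the reactant at its lowest located minimum, and B3LYP-D3(BJ)/def2-SVP supplied energies, geometries and harmonic frequencies, for an ideal gas at 298.15 K and 1 atm. The Gibbs free energy of activation is the electronic barrier plus the changes in zero-point energy and thermal enthalpy, plus the entropy term, which is minus the temperature times the change in entropy. This step's barrier goes from 2.9 kcal/mol in electronic energy to 4.6 kcal/mol in free energy: by +1.7 kcal/mol. Counted over 192 of the class's steps, the correction has a median of +1.6 kcal/mol; the middle four fifths reach from +1.0 kcal/mol to +2.4 kcal/mol; the step told here lies inside that range. Adding 1.6 kcal/mol to the electronic barrier of each of these steps gave the one in free energy to within 0.8 kcal/mol in at least four cases in five: the margin to keep. Here: 4.5 kcal/mol by the sum, 4.6 kcal/mol by the calculation: 0.1 kcal/mol apart, inside the margin.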